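The ring of atoms in which the bonds change at the saddle point of `CC(=O)c1ccc([C:3]#[C:2][CH2:9][O:5][S:1]C)cc1>>CC(=O)c1ccc([C:3]([S@@:1](C)=[O:5])=[C:2]=[CH2:9])cc1` has five members: S1, O5, C9, C2 and C3. On the left, S1 carries a methyl group and is bonded to O5. O5 is bonded to the methylene carbon C9, and C9 to C2, one end of a triple bond whose other end, C3, carries an aryl group with an acetyl substituent. On the right, S1 keeps its methyl group, holds O5 as a terminal oxygen and is bonded to C3, while C3, C2 and C9 form a chain of two cumulated double bonds. The new bond is C3-S1. C9-O5 breaks. C2-C9 rises to a double bond, C3-C2 drops to a double bond, and O5-S1 rises to a double bond. The methyl group, the aryl group and its acetyl substituent appear on both sides with their own bonds as drawn. The step drawn here, read from left to right, is a [2,3]-sigmatropic rearrangement of a propargylic sulfenate to an allenyl sulfoxide. The saddle point and the minima on both sides were optimised at B3LYP-D3(BJ)/def2-SVP in the gas phase, and every other level here is a single point on those geometries. How high is the barrier at each level, and how far does the number differ from one level to the next? What energy separates the two sides of the reaction?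

Unless something else is named, an energy here is an electronic energy at B3LYP-D3(BJ)/def2-SVP in the gas phase, and a barrier is counted from the reactant at its lowest located minimum. In the calculation the step has a 21.2 kcal/mol barrier in electronic energy above the reactant at its lowest located minimum at B3LYP-D3(BJ)/def2-SVP in the gas phase. With the basis set exchanged, the step has a 19.7 kcal/mol barrier in electronic energy above the reactant at its lowest located minimum at B3LYP-D3(BJ)/6-31G(d)//B3LYP-D3(BJ)/def2-SVP in the gas phase. A second functional, on the basis set of the geometry, gives a 27.3 kcal/mol barrier in electronic energy above the reactant at its lowest located minimum at ωB97X-D/def2-SVP//B3LYP-D3(BJ)/def2-SVP in the gas phase. That same functional with another basis set gives a 25.1 kcal/mol barrier in electronic energy above the reactant at its lowest located minimum at ωB97X-D/6-311+G(d,p)//B3LYP-D3(BJ)/def2-SVP in the gas phase. A third functional, on that basis set, gives a 26.6 kcal/mol barrier in electronic energy above the reactant at its lowest located minimum at M06-2X/6-311+G(d,p)//B3LYP-D3(BJ)/def2-SVP in the gas phase.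

Now the two sides of the reaction, taken in the same sequence of levels. The optimised structures have a reaction energy in electronic energy between the separate, relaxed molecules of the two sides at B3LYP-D3(BJ)/def2-SVP in the gas phase that comes to 7.5 kcal/mol. The exchanged basis set brings a reaction energy in electronic energy between the separate, relaxed molecules of the two sides at B3LYP-D3(BJ)/6-31G(d)//B3LYP-D3(BJ)/def2-SVP in the gas phase that comes to 4.7 kcal/mol. The second functional brings a reaction energy in electronic energy between the separate, relaxed molecules of the two sides at ωB97X-D/def2-SVP//B3LYP-D3(BJ)/def2-SVP in the gas phase that comes to 9.7 kcal/mol, on the basis set of the geometry. With its other basis set, the step has a reaction energy in electronic energy between the separate, relaxed molecules of the two sides at ωB97X-D/6-311+G(d,p)//B3LYP-D3(BJ)/def2-SVP in the gas phase that comes to 5.8 kcal/mol. The third functional closes the series with a reaction energy in electronic energy between the separate, relaxed molecules of the two sides at M06-2X/6-311+G(d,p)//B3LYP-D3(BJ)/def2-SVP in the gas phase that comes to 9.4 kcal/mol.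

How far, then, does each barrier lie from the number at the level of the geometry? For the exchanged basis set, going from B3LYP-D3(BJ)/def2-SVP to B3LYP-D3(BJ)/6-31G(d)//B3LYP-D3(BJ)/def2-SVP, in electronic energy in the gas phase, lowers the barrier, counted from the reactant at its lowest located minimum, by 1.6 kcal/mol. For the second functional, going from B3LYP-D3(BJ)/def2-SVP to ωB97X-D/def2-SVP//B3LYP-D3(BJ)/def2-SVP, in electronic energy in the gas phase, raises the barrier, counted from the reactant at its lowest located minimum, by 6.1 kcal/mol, and going from B3LYP-D3(BJ)/def2-SVP to ωB97X-D/6-311+G(d,p)//B3LYP-D3(BJ)/def2-SVP, in electronic energy in the gas phase, raises the barrier, counted from the reactant at its lowest located minimum, by 3.9 kcal/mol. Finally, going from B3LYP-D3(BJ)/def2-SVP to M06-2X/6-311+G(d,p)//B3LYP-D3(BJ)/def2-SVP, in electronic energy in the gas phase, raises the barrier, counted from the reactant at its lowest located minimum, by 5.3 kcal/mol. Outside that comparison, ωB97M-V/def2-TZVP, which benchmarks usually find more accurate, gives this step a barrier of 21.6 kcal/mol and a reaction energy of -1.9 kcal/mol on the same geometries. By experiment this kind of rearrangement runs downhill, even where a calculation makes it uphill: in solution, propargylic sulfenates as a rule turn wholly into the allenyl sulfoxides.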